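Which bonds have to be made and broken in `CC(C)(C)C[c:3]1[n:9][n:8][n:2](C)[n:4]1>>CC(C)(C)C[C:3]#[N+:4][N-:2]C.[N:8]#[N:9]`? Two bonds break, C3-N9 and N2-N8, and no new bond forms between atoms that were apart.

Start with the ring on the left. It has five members, one carbon and four nitrogens, running C3, N9, N8, N2, N4 and back to C3. C3 carries a methylene group that leads on to a tert-butyl group, N2 carries a methyl group, and N4, N8 and N9 carry nothing. Write the ring with localised bonds and you get two double bonds, C3-N4 and N8-N9, with every other ring bond single. So both bonds that break are single bonds, and they flank N8-N9 in the ring.

Cut them, and what do you have? Two pieces: N8 and N9 on one side, and the chain of C3, N4 and N2 on the other, still carrying both of its groups.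

Now count the bonds atom by atom. N8 has lost its bond to N2 and N9 its bond to C3, and the two atoms spend what is freed on each other: N8-N9 becomes the triple bond of dinitrogen. What happens at C3? It has lost N9, and C3-N4 becomes a triple bond. N4 stays joined to N2 by its single bond and bears a formal plus charge. N2, with the methyl group and N4 as its neighbours, bears the formal minus charge. That chain, with both formal charges on neighbouring atoms, is `C[N-][N+]#CCC(C)(C)C`, and its partner is `N#N`. The methylene, tert-butyl and methyl groups are carried along with no bond of theirs changing.

All of this is one step, with one saddle point between the ring and the two products. How high is that saddle point?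

Energies are electronic, at B3LYP-D3(BJ)/def2-SVP; the barrier is counted from the minimum at the reactant end of the path; each number in a solvent rests on single points at the gas-phase geometries and is set against the gas phase; 0.5 kcal/mol or less counts as about the same. For this ring opening, the calculation finds a barrier of 43.5 kcal/mol in the gas phase. Acetonitrile raises the barrier by 3.1 kcal/mol in the conductor-like model and raises it by 3.7 kcal/mol in SMD. Toluene raises the barrier by 1.8 kcal/mol in the conductor-like model and raises it by 2.1 kcal/mol in SMD. Acetonitrile leaves the barrier 1.3 kcal/mol above where toluene leaves it, both in the conductor-like model. The charges are IAO charges. The labelled atoms are the ring atoms C3, N9, N8, N2 and N4 as drawn: C3-N9 and N2-N8 break, and C3-N4 and N8-N9 become triple bonds. Signs aside, the labelled atoms bear 0.50 e less charge at the transition state than at the reactant end of the path. Of every 100 steps computed alike whose labelled atoms bear over 0.10 e less charge, signs aside, at the transition state, acetonitrile in the conductor-like model lowers the barrier in 31, leaves it about the same in 36 and raises it in 33: this step is one of the 33 with the higher barrier; in SMD acetonitrile raises this step's barrier.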